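Which groups sit at the reacting atoms in this step, and which bonds are new on the product side?

Start with the reaction as drawn: `O=C1C=CC(=O)[CH:9]=[C:10]1Br.FC(F)(F)[C:4](=[O:3])[O:1][OH:8]>>O=C1C=CC(=O)[C@@H:9]2[C@@:10]1(Br)[O:8]2.FC(F)(F)[C:4]([OH:3])=[O:1]`. C10 carries a bromine atom and C9 carries a hydrogen atom. These two carbons are joined by a double bond, and each is also bonded to a ring carbonyl carbon. On the other molecule, O8 bears H8 and is bonded to O1.

The step drawn here, read from left to right, is an epoxidation of an alkene by a peracid (the Prilezhaev reaction).

The ring molecule on the left is a bromobenzoquinone: a six-membered carbon ring with two ketone groups, separated on each side by two ring carbons, and a further carbon-carbon double bond between the two unlabelled ring carbons that carry hydrogen. The peracid has a trifluoromethyl group on C4. That carbon is double-bonded to O3 and singly bonded to O1, and O1 links to O8.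

On the right, the ring molecule has become a bicyclic one: a three-membered ring of C9, C10 and O8 is fused to the six-membered ring, and the bromine stands on C10 within that new ring. The partner product is trifluoroacetic acid, in which C4 is double-bonded to O1 and singly bonded to O3, and O3 bears the former H8.

The new bonds are C10-O8, C9-O8 and H8-O3. The bonds O8-H8 and O8-O1 are gone. O8 passes from O1 to the two ring carbons, and H8 passes from O8 to O3. C10-C9 drops to a single bond. O1-C4 rises to a double bond, and C4-O3 drops to a single bond.

One set of geometries, optimised at B3LYP-D3(BJ)/def2-SVP, serves both levels; by reaction energy is meant the difference between the separate, relaxed molecules of the two sides; all energies are electronic energies in the gas phase. The reaction energy of this step is -49.2 kcal/mol at M06-2X/def2-TZVP, -46.8 kcal/mol at ωB97M-V/def2-TZVP: a shift of +2.4 kcal/mol. Over 503 counted steps of this class, the same change of level shifts the reaction energy by +3.1 kcal/mol in the median, by +2.5 kcal/mol to +3.8 kcal/mol in eight of ten; this step, one of those counted, lies under that span. For a further step in this class, the estimate of the reaction energy at ωB97M-V/def2-TZVP is the value at M06-2X/def2-TZVP plus 3.1 kcal/mol, allowing 0.7 kcal/mol, that span's farthest reach from its median; it is the shift's spread that the margin measures: how near either level comes to the true value is another matter. For this step the rule yields -49.2 kcal/mol plus 3.1 kcal/mol, that is -46.1 kcal/mol; the value computed at ωB97M-V/def2-TZVP is -46.8 kcal/mol, a gap of 0.7 kcal/mol, inside the margin; since the margin is the span's longer side, a step beyond the end nearer the median can still lie inside it.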